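How far apart do the two carbons that join stand at the saddle point, and what does it cost to reach that geometry? The reaction as drawn is `c1c([C:3](c2ccccn2)=[CH2:4])cccc1.C1CC[CH:6]CC1>>c1cc(ccc1)[C:3]([CH2:4][CH:6]1CCCCC1)c1ncccc1`. What happens here is an attack of a carbon radical at the methylene carbon of a vinyl arene.

Which bonds have to change? One bond forms, C4-C6, and the C4-C3 double bond becomes a single bond. Which groups sit on the reacting atoms? C4 is the methylene carbon and carries two hydrogens. C3 carries a phenyl ring and a pyridine ring, the latter attached through the ring carbon next to nitrogen. C6 is the radical carbon of the six-membered ring, and it carries one hydrogen. In the product, C6 is bonded to C4, and the radical centre is C3, which carries both of its rings.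

Two questions concern the geometry. What separates C4 and C6 in the transition state, and what has become of the C4-C3 bond there? The calculation returns a C4-C6 length of 2.35 Å at the saddle, set beside C4-C6 at 1.55 Å in the path's last minimum. The C4-C3 bond shows a C4-C3 separation of 1.33 Å at the path's reactant end, a C4-C3 distance of 1.36 Å in the transition structure and a C4-C3 distance of 1.50 Å at the path's product end.

That leaves the energies: what is the barrier, and how does the product side compare with the reactant side? In what follows, barriers start from the partners' complex, as gas-phase free energy (Grimme's treatment of low modes, 1 atm and 298 K). A neural network potential named OrbMol v2 yielded both energies and geometries. This step has a barrier that comes to 5.7 kcal/mol. For the step as a whole, the calculation shows a -25.8 kcal/mol reaction energy from start to end of the path. The barrier is counted from one arrangement and conformer of the partners, and a lower one is not ruled out. The potential was trained to match ωB97M-V/def2-TZVPD.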